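`[H]/N=C/[C:3](=[CH2:1])[CH2:5][CH2:8][NH2:4]`

Start with the ring of atoms in which the bonds change: at the saddle point C1, C3, C5, C8, N4 and H4 form a ring of six, and you can find each of them in this reaction: `[H]/N=C/[C:3](=[CH2:1])[CH2:5][CH2:8][NH2:4]>>[H]/N=C/[C:3]([CH3:1])=[CH2:5].[NH:4]=[CH2:8]`. Sorted by what happens to the bonds, this step stands with steps that start from one molecule, from two public data sets, recomputed at one level, in which likewise a carbon-hydrogen bond forms, a carbon-carbon bond breaks, a hydrogen-nitrogen bond breaks, a carbon-carbon single bond becomes a double bond, a carbon-nitrogen single bond becomes a double bond and a carbon-carbon double bond becomes a single bond. Membership goes by the changing bonds and by which of them share an atom, not by what else the molecule bears; the largest member has 10 non-hydrogen atoms. What do you have on the left? One open-chain molecule, `[H]/N=C/[C:3](=[CH2:1])[CH2:5][CH2:8][NH2:4]`, with an amine at one end and an imine at the other. Its amine nitrogen N4 carries two hydrogens, one of them H4, and stands on C8. C8 is a methylene carbon joined to another methylene carbon, C5, and C5 is joined to C3. What does C3 bear? Three carbons: C5, the methylene end C1 through a double bond, and the imine carbon, whose nitrogen carries a hydrogen. Now turn to H4. The N4-H4 bond breaks and the C1-H4 bond forms, which places H4 on the methylene end. The C5-C8 bond breaks, and that cuts the chain in two. C8-N4 rises to a double bond, C5-C3 rises to a double bond, and C3-C1 drops to a single bond. What is new on the right? In `[H]/N=C/[C:3](=[CH2:5])[CH3:1]`, C1 now bears three hydrogens as a methyl group on C3, and C5 is a methylene end. C8 and N4 stand apart as `[CH2:8]=[NH:4]`, methanimine, with one hydrogen on N4. One level throughout, B3LYP-D3(BJ)/def2-SVP, geometries and harmonic frequencies included; 298.15 K, an ideal gas at 1 atm; in this class one molecule passes through the saddle point; each barrier is taken from the minimum at the reactant end of the path. The Gibbs free energy of activation is the electronic barrier plus the changes in zero-point energy and thermal enthalpy, plus the entropy term, which is minus the temperature times the change in entropy. -3.9 kcal/mol: that is the correction of this step, whose barrier is 43.9 kcal/mol in electronic energy and 40.0 kcal/mol in free energy. -4.2 kcal/mol is the median correction over 44 of the class's steps, and -5.0 kcal/mol to -2.7 kcal/mol holds four in five of them; the step told here lies inside that range. An estimate for a further step of the class: its electronic barrier with 4.2 kcal/mol taken off, give or take 1.5 kcal/mol; at least four counted steps in five bear that out. Here: 39.7 kcal/mol with the median correction, 40.0 kcal/mol by the calculation: 0.3 kcal/mol apart, inside the margin. With the geometries unchanged, a better level, ωB97M-V/def2-TZVP, gives this step an electronic barrier of 51.1 kcal/mol.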